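`C/[CH:5]=[CH:2]/[CH:1]=[CH:4]/Cl.C[N:7]=[O:3]`

The ring of atoms in which the bonds change runs C4, C1, C2, C5, O3, N7 and back to C4, six atoms in all, and it belongs to this reaction: `C/[CH:5]=[CH:2]/[CH:1]=[CH:4]/Cl.C[N:7]=[O:3]>>C[C@H:5]1[CH:2]=[CH:1][C@@H:4](Cl)[N:7](C)[O:3]1`.

As drawn, from left to right, this step is a hetero-Diels-Alder reaction of a diene with a heterodienophile.

Which molecules meet on the left? The diene `C/[CH:5]=[CH:2]/[CH:1]=[CH:4]/Cl` is an open chain with double bonds C4-C1 and C2-C5, linked through C1-C2. Chlorine sits on C4 and a methyl group on C5. The heterodienophile `C[N:7]=[O:3]` has its double bond at N7-O3, with a methyl group on N7.

What stands on the right? One molecule, `C[C@H:5]1[CH:2]=[CH:1][C@@H:4](Cl)[N:7](C)[O:3]1`, a ring of six atoms in which oxygen and nitrogen are bonded to each other. C4 and C5 are its two stereocentres, each drawn with a definite configuration.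

Which bonds are new? C4-N7 forms and C5-O3 forms, and these two bonds close the ring.

What becomes of the drawn double bonds? C4-C1 drops to a single bond, C2-C5 drops to a single bond and N7-O3 drops to a single bond, while C1-C2 rises to a double bond.

Geometries, harmonic frequencies and energies are all computed at B3LYP-D3(BJ)/def2-SVP in the gas phase; throughout this class two molecules become one; the two reaction energies told here are taken between the separate, relaxed molecules of the two sides, as the product side's energy less the reactant side's. This step has an electronic reaction energy of -33.7 kcal/mol; with zero-point energy it stands at -28.3 kcal/mol: a correction of +5.4 kcal/mol. The correction is a change in zero-point energy, the energy that every vibration keeps even at absolute zero: two molecules end as one, so free motion has turned into further vibrations, and the product side holds more zero-point energy.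

Whatever the class, over 22,029 computed steps in which two molecules become one, the largest with 28 non-hydrogen atoms, the corrections centre on a median of +4.5 kcal/mol, with four in five between +3.4 kcal/mol and +5.6 kcal/mol; for a similar step of a class not counted here: add 4.5 kcal/mol to its electronic reaction energy; margin 1.1 kcal/mol. That count is mostly of cycloadditions, though, and a whole class of any kind can lie outside its margin. In this class by itself 648 steps are counted: a median correction of +5.0 kcal/mol, with four in five from +3.4 kcal/mol to +5.7 kcal/mol; this step lies inside that range. On a further step of the class the estimate of the reaction energy with zero-point energy is its electronic reaction energy plus 5.0 kcal/mol, give or take 1.6 kcal/mol, that range's farthest reach from its median; a margin here is on the correction alone, not on the reaction energy's own accuracy.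

Worked on this step, the rule by the count of molecules gives -29.2 kcal/mol; computed: -28.3 kcal/mol; 0.9 kcal/mol apart, inside the count's margin of 1.1 kcal/mol. With the class known, -33.7 kcal/mol plus 5.0 kcal/mol comes to -28.7 kcal/mol, which leaves 0.4 kcal/mol to the computed -28.3 kcal/mol, inside the class's margin of 1.6 kcal/mol; on this step the class's rule is the closer of the two.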